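On the left of `O=[N+]([O-])c1ccc([C:2]2=[CH:4][C@H:8]3O[C@@H:9]2[CH:6]=[CH:1]3)cc1>>O=[N+]([O-])c1ccc(-[c:2]2[cH:4][cH:8]o[cH:9]2)cc1.[CH:1]#[CH:6]`, a para-nitrophenyl group sits on C2, and the bridging oxygen sits on C8 and C9. As drawn, from left to right, this step is a retro-Diels-Alder loss of an alkyne from a 7-oxanorbornadiene to a furan.

The reactant `O=[N+]([O-])c1ccc([C:2]2=[CH:4][C@@H:8]3[CH:1]=[CH:6][C@H:9]2O3)cc1` is a bicycle with two bridgehead carbons, C8 and C9, each bearing one hydrogen. Three bridges join them. One bridge is the oxygen atom alone. Another is the pair C4 and C2, joined by a double bond, with C4 bonded to C8 and C2 bonded to C9. C4 bears a hydrogen, and C2 bears the aryl ring. The third bridge is the pair C1 and C6, also joined by a double bond, with C1 bonded to C8 and C6 bonded to C9. Each of these two carbons bears one hydrogen and no other group. The carbons of the bicycle form a six-membered ring, and the oxygen bridge divides it into two rings of five members. The nitro group stands para to the bond that joins the aryl ring to C2. Its nitrogen and one of its oxygens hold the two formal charges of the molecule, and none of the reacting atoms bears a charge as drawn.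

Two bonds break, C8-C1 and C9-C6. Then C6-C1 rises to a triple bond, and that pair of carbons leaves as the acetylene `C#C`. In the ring that stays, C8-C4 rises to a double bond, C2-C9 rises to a double bond, and C4-C2 drops to a single bond. The two carbon-oxygen bonds at C8 and C9 stay in place, and so does the bond from C2 to the aryl ring. What is new in `O=[N+]([O-])c1ccc(-[c:2]2[cH:4][cH:8]o[cH:9]2)cc1` is the furan ring, five atoms closed through the oxygen, with the para-nitrophenyl group on C2 and one hydrogen on each of C4, C8 and C9.

B3LYP-D3(BJ)/def2-SVP for energies, geometries and harmonic frequencies alike, an ideal gas at 298.15 K and 1 atm; in this class one molecule passes through the saddle point, and barriers count from the reactant at its lowest located minimum. A Gibbs free energy of activation adds to the electronic barrier the changes in zero-point energy, thermal enthalpy and, times minus the temperature, entropy. The barrier goes from 36.7 kcal/mol in electronic energy to 33.0 kcal/mol in free energy: by -3.7 kcal/mol. The entropy term alone comes to -1.1 kcal/mol: a single molecule keeps its translation and nearly all its rotation on the way to the saddle point. Four in five of 196 counted reactions of the class show a correction from -4.4 kcal/mol to -3.0 kcal/mol, median -3.8 kcal/mol; here it lies inside that range. What to try on a further reaction of the class: take off 3.8 kcal/mol, allow a margin of 0.8 kcal/mol; at least four cases in five stayed inside that. Here: 32.9 kcal/mol with the median correction, 33.0 kcal/mol by the calculation: 0.1 kcal/mol apart, inside the margin.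

How often such an estimate holds was counted on some computed cases of the class; for further cases it may hold less often.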